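`C1[C@H]2O[C@H]2[CH2:4][O:7]1`

Start with what surrounds the reacting carbon. C4 is a ring methylene carbon: it carries the two hydrogens H4a and H4b, and it is bonded to the ring oxygen O7 on one side and to a ring methine carbon on the other. That methine carbon belongs to a three-membered ring of two carbons and an oxygen, and this small ring is fused onto the five-membered ring that holds C4 and O7. The other bond of O7 runs to an unlabelled methylene carbon, which is joined in turn to the second methine carbon. The step as drawn is `C1[C@H]2O[C@H]2[CH2:4][O:7]1>>C1[C@H]2O[C@H]2[C-:4]=[O+:7]1.[H][H]`. The steps of its class are taken from two public data sets and computed anew: those in which the same pattern of bonds between the same elements forms, breaks and changes in order.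

One molecule goes in and two come out, with no partner arriving from outside. Two bonds break and one forms, and all three involve the same pair of hydrogens: C4-H4a breaks, C4-H4b breaks, and H4a-H4b forms. Both hydrogens leave from the one carbon. C4-O7 rises to a double bond. The three-membered ring and the unlabelled methylene carbon stay as drawn on both sides of the arrow. At the saddle point, C4, H4a and H4b make a three-membered ring, and C4-O7 lies outside that ring. The products are a hydrogen molecule and the bicyclic skeleton with a new double bond between C4 and O7, where C4 now bears a formal negative charge and O7 a formal positive charge.

Both barriers are electronic energies in the gas phase, counted from the minimum at the reactant end of the path, on geometries from B3LYP-D3(BJ)/def2-SVP. The barrier of this step: 86.2 kcal/mol at B3LYP/def2-SVP; 85.6 kcal/mol at B3LYP-D3(BJ)/def2-SVP; the move, -0.6 kcal/mol. That move has a median of -0.7 kcal/mol in its class (75 steps computed alike) and runs from -0.9 kcal/mol to -0.5 kcal/mol in eight of ten: this step lies inside that span. Add the class's median to a barrier at B3LYP/def2-SVP: in eight of ten or more of these steps the sum lay within 0.2 kcal/mol of the barrier at B3LYP-D3(BJ)/def2-SVP; on a next step of the class allow for as much. On this step itself 86.2 kcal/mol with the median added gives 85.5 kcal/mol, 0.1 kcal/mol from the 85.6 kcal/mol at B3LYP-D3(BJ)/def2-SVP: within that allowance; with nothing added the two barriers lie 0.6 kcal/mol apart; this step is one of the 75 steps counted.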